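Start with what is attached where in `C[C:9](=[C:5]=O)[C@@H:2](C)[C:7](N)=O`. C9 carries a methyl group and is doubly bonded to C5, the central carbon of a ketene unit whose other neighbour is oxygen. C9 is also singly bonded to C2, a stereocentre that holds a hydrogen, a methyl group and C7. C7 is the carbonyl carbon of a primary amide. The amide group is thus one carbon away from the ketene.

The product is `C[C@:9]1([C:7](N)=O)[C:5](=O)[C@H:2]1C`. Here C2, C5 and C9 make up a three-membered ring, a cyclopropanone with C5 as its carbonyl carbon. The amide carbon C7 now stands on C9, which has become a quaternary stereocentre bearing methyl and amide. C2 keeps its hydrogen and its methyl group.

Reading one drawing against the other gives the list of changes. C2-C5 forms and closes the ring. C7-C9 forms as the new anchor of the amide. C2-C7 breaks, the old anchor of the amide. C9-C5 drops to a single bond. The four reacting atoms C2, C5, C9 and C7 form a ring of four atoms at the transition state. In plain terms the amide group moves from one carbon to its neighbour in the same step in which the ketene carbon ties itself to the carbon being vacated.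

That leaves several things open. Does the ring closure go along with the move of the amide, or is there an order? Where on the path does the transition state lie? How high is the barrier?

Two conventions are needed for the walk along the path: the bond orders are of Wiberg's kind, in the IAO basis, and what follows is electronic energy at B3LYP-D3(BJ)/def2-SVP in the gas phase wherever nothing else is named, with each barrier counted from the minimum at the reactant end of the path.

The thing to look at on the reactant side is the distance between C2 and C5, set against the two bonds of the amide carbon. 26% into the stretch of the path in which the bonds change, the electronic energy at B3LYP-D3(BJ)/def2-SVP in the gas phase stands at 63.8 kcal/mol above the minimum at the reactant end of the path; C2-C5 is 1.86 Å long (bond order 0.43), C7-C9 is 2.31 Å long (0.07), C2-C7 is 1.51 Å long (0.94).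

On the sequence of ring closure and arrival of the amide, the computed path is clear: along the path C2-C5 changes before C7-C9. For the old anchor of the amide, along the path C2-C7 lags behind C2-C5.

Next comes the position of the saddle point, and the transition state lies at 66% of the stretch of the path in which the bonds change.

At the product end the question is how the amide carbon stands between its old and its new partner, and what the three-membered ring looks like. 99% into the stretch of the path in which the bonds change, the electronic energy at B3LYP-D3(BJ)/def2-SVP in the gas phase stands at 61.1 kcal/mol above the minimum at the reactant end of the path; C2-C5 is 1.44 Å long (bond order 0.97), C7-C9 is 1.52 Å long (0.95), C2-C7 is 2.14 Å long (0.14).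

What remains is the price of the whole move. The top of the path corresponds to a barrier in electronic energy above the minimum at the reactant end of the path at B3LYP-D3(BJ)/def2-SVP in the gas phase that comes to 84.9 kcal/mol. A single-point energy on the same geometries yields a barrier in electronic energy above the minimum at the reactant end of the path at ωB97M-V/def2-TZVP//B3LYP-D3(BJ)/def2-SVP in the gas phase that comes to 85.0 kcal/mol.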